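`FC(F)[C:6]#[N+:5][S-:4].CC(=O)O[C:8]1=[CH:7]CCC1>>CC(=O)O[C@@:8]12CCC[C@@H:7]1[S:4][N:5]=[C:6]2C(F)F`

`[CH:6]#[N+:5][S-:4].CC(=O)O[C:8]1=[CH:7]CCC1>>CC(=O)O[C@:8]12CCC[C@H:7]1[S:4][N:5]=[CH:6]2`

One class holds both reactions shown: taken from left to right as drawn, either one is a 1,3-dipolar cycloaddition of a nitrile sulfide to an alkene.

Both the difluoromethyl member and the hydrogen member start from the same alkene, a five-membered carbocycle with the double bond C8-C7, in which C8 carries the oxygen of an acetate group and C7 carries one hydrogen. The second molecule on the left-hand side of each reaction is a nitrile sulfide, the chain C6, N5, S4, with a triple bond C6-N5, a formal positive charge on N5 and a formal negative charge on S4. The right-hand side of each reaction is one molecule with two fused five-membered rings and no formal charges. The new ring runs through C8, C6, N5, S4 and C7, and it shares the bond C8-C7 with the carbocycle.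

Two bonds form in both members: C6-C8 and S4-C7. No link between two atoms is gone on the right-hand side. C6-N5 drops to a double bond, and C8-C7 drops to a single bond.

The one group that is changed stands on C6: a difluoromethyl group, joined through its carbon, in the difluoromethyl member, and a hydrogen atom in the hydrogen member. On either side it sits directly on C6, an atom whose bonds change. On the right-hand side that atom belongs to the new ring, with C8 and N5 as its ring neighbours. The two fluorine atoms stand on the group's own carbon.

Neither the kind of energy nor the level changes: each number is an electronic reaction energy at B3LYP-D3(BJ)/def2-SVP; the same structures, those optimised in the gas phase, are used in both media; one definition serves both members: right-hand side less left-hand side, taken between the separate, relaxed molecules of the two sides; reaction energies are ranked with their signs, the more negative being the lower, and not ranked at 1.0 kcal/mol or less apart.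

The difluoromethyl member has a reaction energy of -55.9 kcal/mol in the gas phase, the hydrogen member one of -47.7 kcal/mol; the difluoromethyl member's reaction energy is the lower of the two, by 8.2 kcal/mol.

For the reaction energy in a conductor-like polarizable continuum model of acetonitrile the calculation returns -54.9 kcal/mol for the difluoromethyl member and -45.5 kcal/mol for the hydrogen member: a difference of 9.4 kcal/mol, and the difluoromethyl member lies lower.

The difference, the hydrogen member's reaction energy less the difluoromethyl member's, is itself a reaction energy: that of a formal exchange, the hydrogen member's reaction run forwards and the difluoromethyl member's run backwards.

Putting the conductor-like model of acetonitrile in place of the gas phase shifts the difluoromethyl member's reaction energy by +1.0 kcal/mol and the hydrogen member's by +2.2 kcal/mol; that takes the difference from +8.2 kcal/mol to +9.4 kcal/mol: a change of 1.2 kcal/mol.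

The count for this class covers 1,131 pairs built from 621 reactions: one reaction energy shifts by 2.7 kcal/mol and a pair's difference by 0.8 kcal/mol (median sizes); in eight pairs out of ten the difference changes by 1.6 kcal/mol at most; 879 pairs can be ranked in the gas phase, and in the conductor-like model of acetonitrile the ranking is unchanged in 811, reversed in 2 and lost, as too close, in 66; that count includes this pair.

If the pair is a new one of this class, estimate the difference in the conductor-like model of acetonitrile by the one in the gas phase; eight times out of ten the two lie within 1.6 kcal/mol; the ranking is kept in 811 of 879 ranked pairs; single reaction energies are shifted at least twice as much, 2.7 kcal/mol against 0.8 kcal/mol in the median; agreement between the two settings is counted; the accuracy of the continuum model is a separate matter.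

For this pair the rule is off by 1.2 kcal/mol, a miss within the 1.6 kcal/mol that covers eight pairs in ten; in the gas phase as in the conductor-like model of acetonitrile, the lower reaction energy belongs to the difluoromethyl member.

How often such an estimate holds was counted on some computed cases of the class; for further cases it may hold less often.

With the geometries unchanged, a better level, ωB97M-V/def2-TZVP, gives gas-phase reaction energies of -63.4 kcal/mol for the difluoromethyl member and -55.7 kcal/mol for the hydrogen member.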